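The forecaster reasoned from the structures alone; it could see the bonds that change, the level and the medium, but it could see no number of the calculation. The reaction as drawn is `Cc1ccc[n:6]c1.C1CC1[CH2:2][Br:9]>>Cc1ccc[n+:6]([CH2:2]C2CC2)c1.[Br-:9]`. As drawn, from left to right, this step is a Menshutkin-type alkylation of an azine at nitrogen by an alkyl halide. Partner A is `Cc1ccc[n:6]c1`, which bears N6, and partner B is `[Br:9][CH2:2]C1CC1`, which bears C2 and Br9. The ring of partner A holds six atoms, one of them N6, and its methyl group stands meta to that nitrogen. In partner B, C2 is a methylene carbon that carries Br9 on one side and a ring of three carbons on the other. On the left of the arrow N6 has no bond to C2. On the right N6-C2 is a new bond and N6 bears a formal positive charge, while C2-Br9 is lost and Br9 stands alone as the bromide anion. Neither ring opens in the drawn product.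

The forecaster thought that a methyl group meta to the nitrogen would do little to the lone pair. It reasoned that the barrier should sit close to that of the unsubstituted ring attacking a primary bromide. The cyclopropyl group was thought to add only slight hindrance at the backside. The forecaster argued that the same ring might ease the substitution slightly by donating through its bent bonds. Bromide was expected to be a good leaving group, and the polar medium was expected to stabilise the developing separation of charge. From these points the forecaster inferred a value for the electronic barrier. It reasoned that the carbon-bromine bond would be stretched from its normal length and that the nitrogen-carbon bond would be partly formed. The forecaster judged that both bonds would stand at comparable fractional extension. It concluded that the transition state would be central.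

The calculation takes these questions one at a time, beginning with the geometry. The path has a single stage, and its saddle point carries a single imaginary frequency of 286i cm-1. N6-C2 makes up 49% of the stretching of the two forming and breaking bonds in the imaginary mode, and C2-Br9 makes up 51% of the stretching of the two forming and breaking bonds in the imaginary mode. Now the bond that breaks. The optimised structures have a C2-Br9 distance of 2.01 Å at the reactant end of the path and then a C2-Br9 distance of 2.55 Å at the transition state. The forecast of 2.45 Å for C2-Br9 is 0.10 Å shorter than the calculated value and counts as a hit. Next comes the bond that forms, traced from the other end of the path. Here the structures have an N6-C2 distance of 1.49 Å at the product end of the path and then an N6-C2 distance of 2.37 Å at the transition state. The forecast of 2.05 Å for N6-C2 is 0.32 Å shorter than the calculated value. Against the guess of comparable fractional extension, N6-C2 is stretched by a larger fraction of its bonded length than C2-Br9 is.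

What does it cost to reach this geometry? Barriers are counted from the separated molecules; unless something else is named they are given in electronic energy, in a conductor-like polarizable continuum model of acetonitrile, at M06-2X/def2-TZVP//B3LYP-D3(BJ)/ma-def2-SVP (with p functions on hydrogen); the geometries were optimised in that medium too. When the saddle point is split into its two distorted partners, the 0.2 kcal/mol of electronic energy to distort partner A, the 14.4 kcal/mol of electronic energy to distort partner B and the electronic interaction energy of -6.3 kcal/mol between them add up to the barrier of 8.3 kcal/mol in electronic energy above the separated molecules at B3LYP-D3(BJ)/ma-def2-SVP (with p functions on hydrogen) in a conductor-like polarizable continuum model of acetonitrile. The medium enters the energy as well: going from the gas phase to a conductor-like polarizable continuum model of acetonitrile at B3LYP-D3(BJ)/ma-def2-SVP (with p functions on hydrogen), both on the geometries optimised in a conductor-like polarizable continuum model of acetonitrile, in electronic energy, lowers the barrier, counted from the separated molecules, by 7.0 kcal/mol. How high is the barrier across the functionals and basis sets? On the geometries optimised at B3LYP-D3(BJ)/ma-def2-SVP (with p functions on hydrogen), the saddle point's and those of the minima on both sides, the barrier in electronic energy above the separated molecules in a conductor-like polarizable continuum model of acetonitrile comes to 8.3 kcal/mol at B3LYP-D3(BJ)/ma-def2-SVP (with p functions on hydrogen), 9.3 kcal/mol at B3LYP-D3(BJ)/def2-TZVP, 14.3 kcal/mol at ωB97M-V/def2-TZVP, 14.4 kcal/mol at ωB97X-D/def2-TZVP and 14.8 kcal/mol at M06-2X/def2-TZVP. The blind forecast of 22.0 kcal/mol for the barrier in electronic energy above the separated molecules at M06-2X/def2-TZVP//B3LYP-D3(BJ)/ma-def2-SVP (with p functions on hydrogen) in a conductor-like polarizable continuum model of acetonitrile lies 7.2 kcal/mol over the calculated value.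

Across the whole step the computed energy change is a reaction energy in electronic energy between the separate, relaxed molecules of the two sides at M06-2X/def2-TZVP//B3LYP-D3(BJ)/ma-def2-SVP (with p functions on hydrogen) in a conductor-like polarizable continuum model of acetonitrile that comes to -20.1 kcal/mol. On the frontier orbitals of the separate partners, the gap from the HOMO of partner A to the LUMO of partner B at B3LYP-D3(BJ)/ma-def2-SVP (with p functions on hydrogen), 6.6 eV, and the gap from the HOMO of partner B to the LUMO of partner A at B3LYP-D3(BJ)/ma-def2-SVP (with p functions on hydrogen), 6.5 eV, are about the same.

How far have the bonds come at the saddle point? The charges are IAO charges and the bond orders are of Wiberg's kind, in the IAO basis, at B3LYP-D3(BJ)/ma-def2-SVP (with p functions on hydrogen). Between the partners, partner A has given up 0.17 e of charge at the transition state, and partner B has taken up 0.17 e of charge at the transition state. The saddle point has an N6-C2 bond order of 0.21 at the transition state and a C2-Br9 bond order of 0.44. N6-C2 has covered 22% of the way to its product bond order, and C2-Br9 has covered 53% of the way to its product bond order. The two forming and breaking bonds have made 38% of their change in bond order on average. The blind forecast that the transition state would be central does not hold: the transition state is early.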